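What sits on the reacting atoms? The step as drawn tells: `C(F)(F)(F)c1[c:3]c(no1)N(C(N1CCN(CCC1)C(=O)c1ccc(C(F)(F)F)cc1)=O)C[CH:2]=[CH2:1]>>FC(F)(F)c1[c:3]2c(N(C[C@@H:2]2[CH2:1])C(N2CCCN(C(=O)c3ccc(cc3)C(F)(F)F)CC2)=O)no1`. C3 is drawn with an open valence. It is the isoxazole ring carbon between the carbon bearing the trifluoromethyl group and the carbon bearing the urea nitrogen. C2 is the inner alkene carbon of the allyl group and C1 is its methylene end. That allyl group stands on the same urea nitrogen. The step is an attack of an aryl radical on an allyl group that closes a five-membered ring. What has to change? C2-C3 forms, and C1-C2 becomes single. In the product, C1 carries the open valence.

What could be foreseen from the structures alone? The forecaster reasoned that an aryl radical would add to an alkene over a small intrinsic barrier. It expected the tether to have to reach further across the fused ring, and it expected the urea nitrogen to resist twisting the allyl group into position. Those costs should put the barrier above that of a simple closure. The forecaster judged that the step would release much energy, so the transition state should come early. The forming bond should then remain long, and the tether should compress it slightly.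

How long is the forming bond at the transition state? The computed structure has C2-C3 at 2.29 Å at the saddle, alongside C1-C2 measuring 1.35 Å at the transition state. The forecast of 2.30 Å for C2-C3 came out 0.01 Å too long. How does C1-C2 look on the two sides? The reactant shows a C1-C2 separation of 1.33 Å in the path's first minimum, and the product shows a C1-C2 distance of 1.49 Å at the path's product end. And the new bond in the product? The computation finds a C2-C3 separation of 1.51 Å at the path's end.

Any height needs a stated footing. The zero is the minimum on the reactant side, in gas-phase electronic energy. A neural network potential named OrbMol v2 yielded both geometries and energies. How high is the climb? The step needs a barrier of 2.4 kcal/mol. The blind forecast of 7.0 kcal/mol for the barrier turned out 4.6 kcal/mol too high. And what is the energy balance of the step? The computed balance is a -35.7 kcal/mol reaction energy, from start to end of the path. The path began from a single starting conformer. The potential approximates ωB97M-V/def2-TZVPD.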